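`C[C@@H:6]1[CH2:8][C:9](c2c(F)c(F)c(F)c(F)c2F)=[N:7]1>>C/[CH:6]=[N:7]/[C:9](c1c(F)c(F)c(F)c(F)c1F)=[CH2:8]`

`COc1ccc([C:9]2=[N:7][C@@H:6](C)[CH2:8]2)cc1>>COc1ccc([C:9](/[N:7]=[CH:6]/C)=[CH2:8])cc1`

The pair shown is made of two reactions of a single class: each time, from left to right as drawn, a four-electron ring opening of a 1-azetine.

The single change between the two reactions is the group on C9: the pentafluorophenyl member has a phenyl ring with fluorine at all five free positions, and the 4-methoxyphenyl member has a phenyl ring with a methoxy group para to the point of attachment. On the left-hand side of each reaction stands one molecule built on a four-membered ring of three carbon atoms and one nitrogen atom. In that ring, C6 is bonded to N7 and C8, C9 is bonded to N7 and C8, and the bond between C9 and N7 is double. C6 also bears a methyl group. The right-hand side is again one molecule, an open chain with the sequence C8, C9, N7, C6. For both members, C8-C6 breaks and no new bond forms between atoms that were apart. C8-C9 rises to a double bond, N7-C6 rises to a double bond, and C9-N7 drops to a single bond. The changed group is bonded to C9 on both sides, directly on an atom whose bonds change. N7 and C8 are its neighbours one bond beyond C9. C6 is reached from the group through N7 or C8 on the left-hand side, and only through N7 on the right-hand side.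

One definition serves both members: right-hand side less left-hand side, taken between the reactant and the product, each at its lowest located minimum; a difference of 1.0 kcal/mol or less is too close to call; above that, the lower reaction energy is the more negative or less positive one; the four numbers rest on the structures optimised at B3LYP-D3(BJ)/def2-SVP; what is compared throughout is the electronic reaction energy in the gas phase. For the reaction energy at B3LYP-D3(BJ)/def2-SVP the calculation returns -5.0 kcal/mol for the pentafluorophenyl member and -3.8 kcal/mol for the 4-methoxyphenyl member; the pentafluorophenyl member's reaction energy is the lower of the two, by 1.2 kcal/mol. The reaction energies at ωB97M-V/def2-TZVP are -2.2 kcal/mol (the pentafluorophenyl member) and 0.0 kcal/mol (the 4-methoxyphenyl member), so that the pentafluorophenyl member lies 2.2 kcal/mol lower. Run the 4-methoxyphenyl member's reaction forwards and the pentafluorophenyl member's backwards, on paper: the energy of that exchange is the 4-methoxyphenyl member's reaction energy less the pentafluorophenyl member's. The shifts from B3LYP-D3(BJ)/def2-SVP to ωB97M-V/def2-TZVP are +2.8 kcal/mol (the pentafluorophenyl member) and +3.8 kcal/mol (the 4-methoxyphenyl member); the difference between the two changes by 1.0 kcal/mol, from +1.2 kcal/mol to +2.2 kcal/mol. Within the class (399 counted pairs from 336 reactions), the median sizes are 5.2 kcal/mol for the shift of a reaction energy and 0.8 kcal/mol for the change of a difference; in eight pairs out of ten the change stays at 1.6 kcal/mol or less; for the 308 pairs that can be ranked at B3LYP-D3(BJ)/def2-SVP, the ranking at ωB97M-V/def2-TZVP is the same in 261, reversed in none and too close to call in 47; this pair was itself counted for the class. For a pair of the class that was not counted, take the difference as it stands at B3LYP-D3(BJ)/def2-SVP and use that value at ωB97M-V/def2-TZVP: eight pairs out of ten stay within 1.6 kcal/mol; of the 308 ranked pairs the ranking survives in 261; single reaction energies are shifted at least twice as much, 5.2 kcal/mol against 0.8 kcal/mol in the median; the 1.6 kcal/mol reflects how the differences scatter, not how accurate either level is. Carried over unchanged, this pair's difference would be off by 1.0 kcal/mol, within the 1.6 kcal/mol allowed; at B3LYP-D3(BJ)/def2-SVP as at ωB97M-V/def2-TZVP, the lower reaction energy belongs to the pentafluorophenyl member.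

How often such an estimate holds was counted on some computed cases of the class; for further cases it may hold less often.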